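Take the bonds that have to be made and broken in `C[CH:2]=[N+:3]=[N-:1].COC[CH:4]=[C:5](C)C>>COC[C@@H:4]1[N:1]=[N:3][C@H:2](C)[C:5]1(C)C`: C2-C5 forms and N1-C4 forms. Does anything come apart outright? As drawn, every atom stays bonded to its old neighbours. C2-N3 drops to a single bond, and C5-C4 drops to a single bond. Now look at what the carbons carry: C2 bears a methyl group, C5 bears two methyl groups and C4 bears the methoxymethyl group. What do you get in the product? You get a ring of five atoms: C4, N1, N3, C2 and C5.

The step drawn here, read from left to right, is a 1,3-dipolar cycloaddition of a diazo compound to an alkene.

At the saddle point, the reacting atoms form a ring of five atoms. How high does that saddle point stand above the two molecules, how much energy separates the two ends of the step, and how far do those numbers shift when you change the level? You optimise the saddle point and the minima on both sides at B3LYP-D3(BJ)/def2-SVP, and every other level you meet here is a single point on those structures.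

Here the level is B3LYP-D3(BJ)/def2-SVP in the gas phase, energies are told in electronic energy and a barrier is measured from the separated molecules, save where something else is named. For the climb to the saddle point, the calculation gives a 13.0 kcal/mol barrier at B3LYP-D3(BJ)/def2-SVP in the gas phase, in electronic energy, above the separated molecules. For the step from end to end, it comes to a reaction energy of -34.1 kcal/mol at B3LYP-D3(BJ)/def2-SVP in the gas phase, in electronic energy, between the separate, relaxed molecules of the two sides.

Next, stay with that functional and change the basis set. What do you get at B3LYP-D3(BJ)/def2-TZVP? On those geometries, you get a 16.4 kcal/mol barrier at B3LYP-D3(BJ)/def2-TZVP//B3LYP-D3(BJ)/def2-SVP in the gas phase, in electronic energy, above the separated molecules. The step from end to end now stands at a reaction energy of -28.6 kcal/mol at B3LYP-D3(BJ)/def2-TZVP//B3LYP-D3(BJ)/def2-SVP in the gas phase, in electronic energy, between the separate, relaxed molecules of the two sides. How large is the shift in the barrier? From B3LYP-D3(BJ)/def2-SVP to B3LYP-D3(BJ)/def2-TZVP//B3LYP-D3(BJ)/def2-SVP the barrier, counted from the separated molecules, rises by 3.4 kcal/mol; both barriers are in electronic energy in the gas phase.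

Now change both the functional and the basis set. What comes out at M06-2X/6-311+G(d,p)? On the same structures, you find a 15.7 kcal/mol barrier at M06-2X/6-311+G(d,p)//B3LYP-D3(BJ)/def2-SVP in the gas phase, in electronic energy, above the separated molecules. For the two ends of the step, you find a reaction energy of -40.6 kcal/mol at M06-2X/6-311+G(d,p)//B3LYP-D3(BJ)/def2-SVP in the gas phase, in electronic energy, between the separate, relaxed molecules of the two sides. And the shift in the barrier? From B3LYP-D3(BJ)/def2-SVP to M06-2X/6-311+G(d,p)//B3LYP-D3(BJ)/def2-SVP the barrier, counted from the separated molecules, rises by 2.7 kcal/mol; both barriers are in electronic energy in the gas phase.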